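The ring in which the bonds change has to be fixed before any energy means anything, and the drawing supplies it: `CC[C:5]#[N+:3][O-:2].C1CC1[C:7]#[CH:1]>>CC[c:5]1[n:3][o:2][c:7](C2CC2)[cH:1]1`. At the saddle point the reacting atoms form a ring of five: C5, N3, O2, C7 and C1. As drawn, from left to right, this step is a 1,3-dipolar cycloaddition of a nitrile oxide to an alkyne. What can be read off the structures? C5 carries the ethyl group, C7 carries the cyclopropyl group, and C1 carries a hydrogen. O2 is bound to N3, with the formal negative charge on O2 and the formal positive charge on N3. Two new bonds are needed to close the product: C5-C1 and O2-C7.

That leaves three things unknown. How high is the saddle point above the two molecules? What energy separates the two sides? And how far does each answer differ from one level to another? The saddle point and the minima on both sides were optimised at B3LYP-D3(BJ)/def2-SVP, and each other level is a single point on those geometries. Here the level is B3LYP-D3(BJ)/def2-SVP in the gas phase, energies are told in electronic energy and a barrier is measured from the separated molecules, save where something else is named.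

The step has a barrier of 10.6 kcal/mol at B3LYP-D3(BJ)/def2-SVP in the gas phase, in electronic energy, above the separated molecules. Its two sides are separated by a reaction energy of -83.1 kcal/mol at B3LYP-D3(BJ)/def2-SVP in the gas phase, in electronic energy, between the separate, relaxed molecules of the two sides.

Does the barrier belong to that level alone? The next level to question is B3LYP/def2-SVP, which keeps the basis set. Here the step has a barrier of 15.8 kcal/mol at B3LYP/def2-SVP//B3LYP-D3(BJ)/def2-SVP in the gas phase, in electronic energy, above the separated molecules. Going from B3LYP-D3(BJ)/def2-SVP to B3LYP/def2-SVP//B3LYP-D3(BJ)/def2-SVP, in electronic energy in the gas phase, raises the barrier, counted from the separated molecules, by 5.2 kcal/mol. The two sides now stand apart by a reaction energy of -77.7 kcal/mol at B3LYP/def2-SVP//B3LYP-D3(BJ)/def2-SVP in the gas phase, in electronic energy, between the separate, relaxed molecules of the two sides.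

What happens on a different basis set, with a different functional as well? The step then shows a barrier of 12.6 kcal/mol at PBE0-D3(BJ)/def2-TZVP//B3LYP-D3(BJ)/def2-SVP in the gas phase, in electronic energy, above the separated molecules. Going from B3LYP-D3(BJ)/def2-SVP to PBE0-D3(BJ)/def2-TZVP//B3LYP-D3(BJ)/def2-SVP, in electronic energy in the gas phase, raises the barrier, counted from the separated molecules, by 2.0 kcal/mol. For the two sides the calculation brings a reaction energy of -86.4 kcal/mol at PBE0-D3(BJ)/def2-TZVP//B3LYP-D3(BJ)/def2-SVP in the gas phase, in electronic energy, between the separate, relaxed molecules of the two sides.

One level remains to be checked, on that same basis set. It brings a barrier of 14.9 kcal/mol at ωB97M-V/def2-TZVP//B3LYP-D3(BJ)/def2-SVP in the gas phase, in electronic energy, above the separated molecules. Going from B3LYP-D3(BJ)/def2-SVP to ωB97M-V/def2-TZVP//B3LYP-D3(BJ)/def2-SVP, in electronic energy in the gas phase, raises the barrier, counted from the separated molecules, by 4.3 kcal/mol. The two sides, finally, are separated by a reaction energy of -85.8 kcal/mol at ωB97M-V/def2-TZVP//B3LYP-D3(BJ)/def2-SVP in the gas phase, in electronic energy, between the separate, relaxed molecules of the two sides.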